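Student: When people quote "the barrier" for this step, what does that number mean, given that one saddle point can carry several values?

Tutor: Let's look first at what sits around the reacting atoms. The reaction as drawn is `CC(=O)c1cnc[c:3]([N:2]=[N+:7]=[N-:1])[n:6]1>>CC(=O)c1cnc[c:3]2[n:2][n:7][n:1][n:6]12`. The azide group stands on C3, with N2 as its attached nitrogen and N1 as its free end. Beside C3 in the ring sits N6, and the other neighbour of N6 is the carbon bearing the acetyl group. The core of the molecule is a six-membered ring holding two nitrogens. The new bond N6-N1 forms, and no bond is drawn as breaking. The product carries a five-membered ring of four nitrogens and one carbon, fused to the first ring.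

The step drawn here, read from left to right, is an azide-tetrazole ring closure.

A forecaster saw only these structures. The forecaster reasoned that the acetyl group would draw electron density from the ring and from N6. It argued that the lone pair on N6 would then attack N1 less readily. The two ring nitrogens should push the same way. The forecaster expected a barrier a bit above that of a simple aryl azide closure. It reasoned that the new nitrogen-nitrogen bond and the new ring should release energy. Disturbing the six-membered ring should cost some of that back. The product should therefore lie moderately below the reactant.

Now we need a convention for the numbers: unless something else is named, an energy here is an electronic energy at ωB97M-V/def2-TZVP on geometries from B3LYP-D3(BJ)/def2-SVP in the gas phase and a barrier is counted from the reactant at its lowest located minimum. For this saddle point the calculation gives a 21.5 kcal/mol barrier above the reactant at its lowest located minimum, in electronic energy at ωB97M-V/def2-TZVP//B3LYP-D3(BJ)/def2-SVP in the gas phase.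

The blind forecast of 24.0 kcal/mol for the barrier in electronic energy above the reactant at its lowest located minimum at ωB97M-V/def2-TZVP//B3LYP-D3(BJ)/def2-SVP in the gas phase came out 2.5 kcal/mol too high.

Your question really begins here, with the same structures treated at other levels. Keeping the structures of the saddle point and of the minima on both sides as B3LYP-D3(BJ)/def2-SVP gave them, the barrier in electronic energy above the reactant at its lowest located minimum in the gas phase is 22.2 kcal/mol at B3LYP-D3(BJ)/def2-SVP, 24.7 kcal/mol at M06-2X/def2-TZVP, 22.4 kcal/mol at ωB97X-D/6-311+G(d,p) and 21.5 kcal/mol at ωB97M-V/def2-TZVP. Two of these values can also be read as shifts. With B3LYP-D3(BJ)/def2-SVP as the reference, M06-2X/def2-TZVP//B3LYP-D3(BJ)/def2-SVP gives a barrier, counted from the reactant at its lowest located minimum, that is 2.5 kcal/mol higher, in electronic energy in the gas phase. With B3LYP-D3(BJ)/def2-SVP as the reference, ωB97X-D/6-311+G(d,p)//B3LYP-D3(BJ)/def2-SVP moves the barrier, counted from the reactant at its lowest located minimum, by no more than 0.2 kcal/mol, in electronic energy in the gas phase: the two values count as about the same.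

The medium is the last thing to vary, and four continuum treatments are available. Here is the first pair: at B3LYP-D3(BJ)/def2-SVP, in electronic energy, a conductor-like polarizable continuum model of acetonitrile in place of the gas phase moves the barrier, counted from the reactant at its lowest located minimum, by 0.8 kcal/mol: the two values count as about the same, while at B3LYP-D3(BJ)/def2-SVP, in electronic energy, the SMD (solvation model based on density) continuum model of acetonitrile in place of the gas phase lowers the barrier, counted from the reactant at its lowest located minimum, by 1.9 kcal/mol. Then comes the other pair: at B3LYP-D3(BJ)/def2-SVP, in electronic energy, a conductor-like polarizable continuum model of toluene in place of the gas phase moves the barrier, counted from the reactant at its lowest located minimum, by 0.4 kcal/mol: the two values count as about the same, while at B3LYP-D3(BJ)/def2-SVP, in electronic energy, the SMD (solvation model based on density) continuum model of toluene in place of the gas phase lowers the barrier, counted from the reactant at its lowest located minimum, by 1.2 kcal/mol.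

Finally, where does the step lead? The calculation finds a reaction energy that comes to 0.3 kcal/mol between the minima at the two ends of the path, in electronic energy at ωB97M-V/def2-TZVP//B3LYP-D3(BJ)/def2-SVP in the gas phase. It also has a reaction energy that comes to 5.4 kcal/mol between the minima at the two ends of the path, in electronic energy at B3LYP-D3(BJ)/def2-SVP in the gas phase. The blind forecast of -5.0 kcal/mol for the reaction energy in electronic energy between the reactant and the product, each at its lowest located minimum at ωB97M-V/def2-TZVP//B3LYP-D3(BJ)/def2-SVP in the gas phase came out 5.3 kcal/mol too low.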